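How high is the barrier for this step? Before any figure, we look at the drawing, which shows a copper boryl complex holding an alkene: `[Cu:2]<-1(<-[C:3]2N(C)C(C)=C(N2C)C)([B:1]2OCCO2)<-[CH2:4]=[CH:5]1CN1C([C@H](COCC1=O)NC(=O)OCc1ccccc1)=O>>[Cu:2]([C@@H:5]([CH2:4][B:1]1OCCO1)CN1C(=O)[C@@H](NC(OCc2ccccc2)=O)COCC1=O)<-[C:3]1N(C)C(C)=C(N1C)C`. Arrows mark ligand atoms that lend electrons to the metal, and neighbouring carbons with arrows are held side-on as one unit. What sits on the metal? In the starting complex Cu2 holds a tetramethyl imidazolylidene carbene and a boryl group. The boron B1 belongs to an ethylene glycol ester ring, and the alkene C4-C5 holds Cu2 side-on. C5 carries a methylene group that leads to the nitrogen of a cyclic imide, and that ring bears a benzyl carbamate. Which atoms move? By the drawing, C4-B1 forms while Cu2-B1 and Cu2-C4 break. In kind, the step is an insertion of an alkene into a copper-boron bond that leaves copper on the inner carbon. In the final drawing, Cu2 keeps the carbene, and Cu2-C5 is a single bond to a stereocentre. What of the opposite orientation on the alkene? The direction of addition was set by the drawing and not found by the calculation, and the direction that puts Cu2 on C4 is not told here. What of the imide and the carbamate? No other reactive group of the molecule was tried. Which spin state do we assign? All three points were computed with paired spins, as a singlet. A neural network potential named OrbMol v2 yielded both energies and geometries; OrbMol v2 was fitted to ωB97M-V/def2-TZVPD, and a small network trained at this level on like steps corrected energies and geometries alike. Now take the shape at the three points, starting with the metal and boron. Cu2-B1 passes from 2.03 Å at the outset to 2.04 Å at the top. Cu2-C4 reads 1.97 Å at the top, against 2.01 Å at the outset and 2.91 Å at the finish. Cu2-C5 goes from 2.12 Å through 2.05 Å at the top to 1.96 Å. C5-C4 runs from 1.40 Å at the outset to 1.47 Å at the top and to 1.54 Å at the finish. Cu2-C3 runs from 1.97 Å through 1.92 Å at the top to 1.93 Å. And what of the new bond? At the finish C4-B1 is 1.56 Å. No length is given for C4-B1 at the transition state, where the method is less certain. That leaves your question. Counting starts at the first minimum, with gas-phase electronic energy. The climb from the complex takes a barrier of 6.0 kcal/mol. The barrier rests on one starting conformer. Counted from the start, the final form is 32.0 kcal/mol lower. That final form then faces 38.0 kcal/mol for the reverse step.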